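Let us stand at the board and read the two molecules before anything else. On the left we draw the first partner, `C1CC1[N+:8](=[CH2:9])[O-:5]`. C9 is a bare methylene end, doubly bonded to N8. N8 carries a formal plus charge, the cyclopropyl group and O5, and O5 carries a formal minus charge. The three atoms C9, N8 and O5 thus form a chain with a charged centre, and the cyclopropyl group stands on its middle atom, next to both ends. The second partner is `C[C:1]#[C:7]c1ccc(Cl)cc1`. Its triple bond joins C1 and C7. C1 carries a methyl group; C7 carries the chlorophenyl ring, with the chlorine opposite the point of attachment. On the right we write `C[C:1]1=[C:7](c2ccc(Cl)cc2)[CH2:9][N:8](C2CC2)[O:5]1`. Here C9 is joined to C7 and O5 to C1, so a ring closes, and the cyclopropyl group still stands on N8. Two bonds form, C9-C7 and O5-C1. C9-N8 drops to a single bond. C7-C1 is drawn triple on the left and double on the right. The methyl group stays on C1 and the chlorophenyl ring stays on C7.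

As drawn, from left to right, this step is a 1,3-dipolar cycloaddition of a nitrone to an alkyne.

For the numbers, energies are given in electronic energy at B3LYP-D3(BJ)/def2-SVP in the gas phase and a barrier is counted from the complex of the two partners, unless something else is named. Charges are IAO charges and bond orders are Wiberg bond orders in the IAO basis. Now we walk from the left-hand side of the board to the right.

Where does the transition state lie? The transition state comes at 43% of the stretch of the path in which the bonds change. Which distances do C9-C7 and O5-C1 show there, and what bond orders go with them? Once 43% of the stretch of the path in which the bonds change lies behind, the electronic energy at B3LYP-D3(BJ)/def2-SVP in the gas phase has come to 19.2 kcal/mol above the complex of the two partners; C9-C7 measures 2.18 Å (bond order 0.34), O5-C1 measures 2.06 Å (0.33).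

How high is that barrier? The computed climb comes out as a 19.2 kcal/mol barrier above the complex of the two partners, in electronic energy at B3LYP-D3(BJ)/def2-SVP in the gas phase. Beside it stands a 21.0 kcal/mol barrier above the complex of the two partners, in electronic energy at ωB97M-V/def2-TZVP//B3LYP-D3(BJ)/def2-SVP in the gas phase.

How far have the bond changes come at the transition state? Judged by how far the bond changes have come at the transition state, 33% on average (under 40% early, over 60% late), the transition state is early; the per cent of the stretch says where it lies on the way, which is another measure. The path runs in one stage.

Now we look once more at C9-C7 and O5-C1. Once 97% of the stretch of the path in which the bonds change lies behind, the electronic energy at B3LYP-D3(BJ)/def2-SVP in the gas phase has come to 22.2 kcal/mol below the complex of the two partners; C9-C7 measures 1.56 Å (bond order 0.95), O5-C1 measures 1.44 Å (0.97).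

Note that the point at 97% of that stretch is not the path's end: its energy stands 15.3 kcal/mol above the minimum at the product end of the path. The calculation gives a reaction energy that comes to -37.5 kcal/mol between the minima at the two ends of the path, in electronic energy at B3LYP-D3(BJ)/def2-SVP in the gas phase.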